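`CC(C)/[CH:7]=[S+:5]/[O-:6].C/[CH:9]=[CH:4]\c1ccco1`

We begin with the ring of five reacting atoms at the saddle point, C7, S5, O6, C9 and C4, in the step we write on the board as `CC(C)/[CH:7]=[S+:5]/[O-:6].C/[CH:9]=[CH:4]\c1ccco1>>CC(C)[C@H:7]1[S:5][O:6][C@@H:9](C)[C@H:4]1c1ccco1`. On the left, C7 carries the isopropyl group and is double-bonded to S5, which bears the formal positive charge, and S5 is bonded to O6, which bears the formal negative charge. In the partner, C4 and C9 are joined by a double bond; C4 carries the furan ring and C9 the methyl group. Two bonds form: C7-C4 closes one side of the ring and O6-C9 closes the other. C7-S5 drops to a single bond, and C4-C9 drops to a single bond.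

The step drawn here, read from left to right, is a 1,3-dipolar cycloaddition of a sulfine (a thiocarbonyl oxide) to an alkene.

We optimise the endo saddle point and the minima on both sides at B3LYP-D3(BJ)/def2-SVP, and each other level is a single point on those geometries. How high is the barrier at the geometry's own level? What does each other level give for this same saddle point? And how far does each of them stand from the geometry's own level? What follows is electronic energy at B3LYP-D3(BJ)/def2-SVP in the gas phase wherever nothing else is named, with each barrier counted from the separated molecules.

For the optimised saddle point, the calculation has a barrier of 6.9 kcal/mol in electronic energy above the separated molecules at B3LYP-D3(BJ)/def2-SVP in the gas phase. The next single point brings a barrier of 19.6 kcal/mol in electronic energy above the separated molecules at B3LYP/def2-SVP//B3LYP-D3(BJ)/def2-SVP in the gas phase. After it stands a barrier of 16.8 kcal/mol in electronic energy above the separated molecules at B3LYP-D3(BJ)/def2-TZVP//B3LYP-D3(BJ)/def2-SVP in the gas phase. Another functional comes in with a barrier of 15.9 kcal/mol in electronic energy above the separated molecules at PBE0-D3(BJ)/def2-TZVP//B3LYP-D3(BJ)/def2-SVP in the gas phase. One more functional enters with a barrier of 11.3 kcal/mol in electronic energy above the separated molecules at M06-2X/6-311+G(d,p)//B3LYP-D3(BJ)/def2-SVP in the gas phase. The final single point gives a barrier of 18.2 kcal/mol in electronic energy above the separated molecules at M06-2X/def2-TZVP//B3LYP-D3(BJ)/def2-SVP in the gas phase.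

Now the two ends of the step, the separated molecules and the product. Here we start from a reaction energy in electronic energy between the separate, relaxed molecules of the two sides at B3LYP-D3(BJ)/def2-SVP in the gas phase that comes to -42.7 kcal/mol. Beside it we write a reaction energy in electronic energy between the separate, relaxed molecules of the two sides at B3LYP/def2-SVP//B3LYP-D3(BJ)/def2-SVP in the gas phase that comes to -31.2 kcal/mol. The board then carries a reaction energy in electronic energy between the separate, relaxed molecules of the two sides at B3LYP-D3(BJ)/def2-TZVP//B3LYP-D3(BJ)/def2-SVP in the gas phase that comes to -24.4 kcal/mol. Next comes a reaction energy in electronic energy between the separate, relaxed molecules of the two sides at PBE0-D3(BJ)/def2-TZVP//B3LYP-D3(BJ)/def2-SVP in the gas phase that comes to -33.0 kcal/mol. Then we have a reaction energy in electronic energy between the separate, relaxed molecules of the two sides at M06-2X/6-311+G(d,p)//B3LYP-D3(BJ)/def2-SVP in the gas phase that comes to -47.4 kcal/mol. The column closes with a reaction energy in electronic energy between the separate, relaxed molecules of the two sides at M06-2X/def2-TZVP//B3LYP-D3(BJ)/def2-SVP in the gas phase that comes to -35.8 kcal/mol.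

Back to the saddle point, and to the distance of each level from the geometry's own. At B3LYP-D3(BJ)/def2-SVP, in electronic energy, the D3(BJ) dispersion term lowers the barrier, counted from the separated molecules, by 12.7 kcal/mol. Taking the single points in the same order, going from B3LYP-D3(BJ)/def2-SVP to B3LYP-D3(BJ)/def2-TZVP//B3LYP-D3(BJ)/def2-SVP, in electronic energy in the gas phase, raises the barrier, counted from the separated molecules, by 9.8 kcal/mol. Next, going from B3LYP-D3(BJ)/def2-SVP to PBE0-D3(BJ)/def2-TZVP//B3LYP-D3(BJ)/def2-SVP, in electronic energy in the gas phase, raises the barrier, counted from the separated molecules, by 9.0 kcal/mol. Then, going from B3LYP-D3(BJ)/def2-SVP to M06-2X/6-311+G(d,p)//B3LYP-D3(BJ)/def2-SVP, in electronic energy in the gas phase, raises the barrier, counted from the separated molecules, by 4.4 kcal/mol. Finally, going from B3LYP-D3(BJ)/def2-SVP to M06-2X/def2-TZVP//B3LYP-D3(BJ)/def2-SVP, in electronic energy in the gas phase, raises the barrier, counted from the separated molecules, by 11.3 kcal/mol.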